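Which bonds have to be made and broken in `CO[C@H:1]1[CH2:9][C:2](c2ccccc2)=[N:4]1>>CO/[CH:1]=[N:4]/[C:2](c1ccccc1)=[CH2:9]`? You only need to walk round the ring. C9-C1 breaks, and with it the four-membered ring of C1, C9, C2 and N4 opens. C9-C2 rises to a double bond. N4-C1 rises to a double bond as well. C2-N4 drops to a single bond. Is any bond formed between atoms that were apart? No: one bond is lost outright, and the other three change their order. What do you end up with? An open chain that runs C1, N4, C2, C9, with the methoxy group still on C1 and the phenyl ring still on C2.

As drawn, from left to right, this step is a four-electron ring opening of a 1-azetine.

Where was the saddle point found? The saddle point and the minima on both sides were optimised at B3LYP-D3(BJ)/def2-SVP in the gas phase. Every other level here is a single point on those optimised structures. That leaves you three open questions. How high is the barrier at each level? What reaction energy goes with each level? And how far does each barrier sit from the one at the geometry's own level?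

Before you see any number, note this: energies are given in electronic energy at B3LYP-D3(BJ)/def2-SVP in the gas phase, unless something else is named, and a barrier is counted from the reactant at its lowest located minimum.

Let us take the levels by their names, one functional after another. The geometry's own level comes first, and the calculation finds a barrier of 22.4 kcal/mol in electronic energy above the reactant at its lowest located minimum at B3LYP-D3(BJ)/def2-SVP in the gas phase. Now change the basis set, and you get a barrier of 21.9 kcal/mol in electronic energy above the reactant at its lowest located minimum at B3LYP-D3(BJ)/def2-TZVP//B3LYP-D3(BJ)/def2-SVP in the gas phase. The next entry on your list is a barrier of 23.6 kcal/mol in electronic energy above the reactant at its lowest located minimum at B3LYP/6-31G(d)//B3LYP-D3(BJ)/def2-SVP in the gas phase. What does a different functional give? Here you have a barrier of 25.8 kcal/mol in electronic energy above the reactant at its lowest located minimum at M06-2X/6-31G(d)//B3LYP-D3(BJ)/def2-SVP in the gas phase. Two levels remain, and the first of them yields a barrier of 26.0 kcal/mol in electronic energy above the reactant at its lowest located minimum at ωB97X-D/def2-TZVP//B3LYP-D3(BJ)/def2-SVP in the gas phase. The second one yields a barrier of 25.6 kcal/mol in electronic energy above the reactant at its lowest located minimum at ωB97M-V/def2-TZVP//B3LYP-D3(BJ)/def2-SVP in the gas phase.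

Now turn to the two ends of the step. What separates the azetine from the open chain? In the same order, you start with a reaction energy in electronic energy between the separate, relaxed molecules of the two sides at B3LYP-D3(BJ)/def2-SVP in the gas phase that comes to -14.1 kcal/mol. The next entry is a reaction energy in electronic energy between the separate, relaxed molecules of the two sides at B3LYP-D3(BJ)/def2-TZVP//B3LYP-D3(BJ)/def2-SVP in the gas phase that comes to -14.5 kcal/mol. After that you read a reaction energy in electronic energy between the separate, relaxed molecules of the two sides at B3LYP/6-31G(d)//B3LYP-D3(BJ)/def2-SVP in the gas phase that comes to -11.3 kcal/mol. Then comes a reaction energy in electronic energy between the separate, relaxed molecules of the two sides at M06-2X/6-31G(d)//B3LYP-D3(BJ)/def2-SVP in the gas phase that comes to -9.5 kcal/mol. The calculation continues with a reaction energy in electronic energy between the separate, relaxed molecules of the two sides at ωB97X-D/def2-TZVP//B3LYP-D3(BJ)/def2-SVP in the gas phase that comes to -9.1 kcal/mol. Your list of reaction energies closes with a reaction energy in electronic energy between the separate, relaxed molecules of the two sides at ωB97M-V/def2-TZVP//B3LYP-D3(BJ)/def2-SVP in the gas phase that comes to -9.2 kcal/mol.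

Back to the barrier, then, and to the third question. How far does each level sit from the geometry's own? Keep the same order as before, and begin with the change of basis set: going from B3LYP-D3(BJ)/def2-SVP to B3LYP-D3(BJ)/def2-TZVP//B3LYP-D3(BJ)/def2-SVP, in electronic energy in the gas phase, moves the barrier, counted from the reactant at its lowest located minimum, by 0.5 kcal/mol, which counts as about the same. What about the next entry? Here, going from B3LYP-D3(BJ)/def2-SVP to B3LYP/6-31G(d)//B3LYP-D3(BJ)/def2-SVP, in electronic energy in the gas phase, raises the barrier, counted from the reactant at its lowest located minimum, by 1.3 kcal/mol. And the next functional? In this case, going from B3LYP-D3(BJ)/def2-SVP to M06-2X/6-31G(d)//B3LYP-D3(BJ)/def2-SVP, in electronic energy in the gas phase, raises the barrier, counted from the reactant at its lowest located minimum, by 3.5 kcal/mol. For the first of the remaining two, going from B3LYP-D3(BJ)/def2-SVP to ωB97X-D/def2-TZVP//B3LYP-D3(BJ)/def2-SVP, in electronic energy in the gas phase, raises the barrier, counted from the reactant at its lowest located minimum, by 3.6 kcal/mol. And for the second, going from B3LYP-D3(BJ)/def2-SVP to ωB97M-V/def2-TZVP//B3LYP-D3(BJ)/def2-SVP, in electronic energy in the gas phase, raises the barrier, counted from the reactant at its lowest located minimum, by 3.2 kcal/mol.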